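`[CH3:1][CH3:6].[H]/N=C(C)\[C:4](C)=[N:8]\[H]`

Notes on this step, for later. At the saddle point the reacting atoms form a ring of six: C1, H1, C4, N8, H6 and C6. Now the drawn structures. `[CH3:1][CH3:6]` passes two hydrogens across to `[H]/N=C(C)\[C:4](C)=[N:8]\[H]`, and the bonds of that ring change as follows. C1-H1 breaks and C4-H1 forms. C6-H6 breaks and N8-H6 forms. C6-C1 rises to a double bond, and C4-N8 drops to a single bond. The other carbon-nitrogen double bond of the acceptor molecule stays as drawn, with its own hydrogen on nitrogen. What comes out is `C=C` and `[H]/N=C(/C)C(C)N`.

Where the geometries come from: the saddle point and the minima on both sides were optimised at B3LYP-D3(BJ)/def2-SVP, the geometry's own level. Every other level in these notes is a single point on those structures.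

Two things are open. How high is the barrier for this exchange of hydrogens, and what separates the two sides of the step? Then, on the same structures, how far does each number shift from one level to the next?

From here on, energies are given in electronic energy at B3LYP-D3(BJ)/def2-SVP in the gas phase, unless something else is named, and a barrier is counted from the separated molecules. The optimisation level gives a barrier of 43.2 kcal/mol in electronic energy above the separated molecules at B3LYP-D3(BJ)/def2-SVP in the gas phase. Between the two sides of the step the calculation has a 13.7 kcal/mol reaction energy in electronic energy between the separate, relaxed molecules of the two sides at B3LYP-D3(BJ)/def2-SVP in the gas phase. I read everything below against these two numbers.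

Next up is M06-2X/def2-TZVP, as a single point on the saddle point and the minima. What does it give for the same two questions? For the saddle point, the calculation has a barrier of 50.8 kcal/mol in electronic energy above the separated molecules at M06-2X/def2-TZVP//B3LYP-D3(BJ)/def2-SVP in the gas phase. For the two sides, there is an 11.3 kcal/mol reaction energy in electronic energy between the separate, relaxed molecules of the two sides at M06-2X/def2-TZVP//B3LYP-D3(BJ)/def2-SVP in the gas phase. Now the shift for the saddle point: going from B3LYP-D3(BJ)/def2-SVP to M06-2X/def2-TZVP//B3LYP-D3(BJ)/def2-SVP, in electronic energy in the gas phase, raises the barrier, counted from the separated molecules, by 7.6 kcal/mol.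

Then comes ωB97M-V/def2-TZVP, again as a single point on those structures, with the same questions put to it. Its saddle point stands at a barrier of 52.8 kcal/mol in electronic energy above the separated molecules at ωB97M-V/def2-TZVP//B3LYP-D3(BJ)/def2-SVP in the gas phase. The two sides are separated by an 11.5 kcal/mol reaction energy in electronic energy between the separate, relaxed molecules of the two sides at ωB97M-V/def2-TZVP//B3LYP-D3(BJ)/def2-SVP in the gas phase. Its shift, written down the same way: going from B3LYP-D3(BJ)/def2-SVP to ωB97M-V/def2-TZVP//B3LYP-D3(BJ)/def2-SVP, in electronic energy in the gas phase, raises the barrier, counted from the separated molecules, by 9.5 kcal/mol.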